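`O=[C:1]=[CH:2]F.C1COC(C[CH:3]=[O:8])O1`

Which bonds among C1, C2, C3 and O8 have to be made and broken is read from the labelled reaction `O=[C:1]=[CH:2]F.C1COC(C[CH:3]=[O:8])O1>>O=[C:1]1[C@H:2](F)[C@@H:3](CC2OCCO2)[O:8]1`. As drawn, from left to right, this step is a [2+2] cycloaddition of a ketene with a carbonyl compound to a beta-lactone.

The ketene is `O=[C:1]=[CH:2]F`. C1 is its central carbon, with one double bond to the unlabelled terminal oxygen and another to C2. C2 stands at the far end of this cumulated pair of double bonds, and it bears one fluorine and one hydrogen. The carbonyl compound is `[O:8]=[CH:3]CC1OCCO1`, an aldehyde. C3 is its carbonyl carbon, with a double bond to O8, one hydrogen and a methylene group. That methylene group links C3 to a five-membered ring of three carbons and two oxygens, a cyclic acetal, through the ring carbon that stands between the two oxygens. This ring lies outside the labelled atoms, and none of its bonds is among those that change.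

Two bonds form, C2-C3 and C1-O8. One joins the carbon that bears fluorine to the aldehyde carbon; the other joins the central ketene carbon to the aldehyde oxygen. C2-C1 drops to a single bond, and C3-O8 drops to a single bond. The terminal oxygen on C1 keeps its double bond.

The product, `O=[C:1]1[O:8][C@H:3](CC2OCCO2)[C@H:2]1F`, is new by its four-membered ring of C1, C2, C3 and O8, a lactone with C1 as its carbonyl carbon. C2 now bears the fluorine and a hydrogen beside its two ring bonds, C3 a hydrogen and the methylene group with the acetal ring, and each of these two carbons is drawn as a stereocentre of defined configuration.

Geometries from B3LYP-D3(BJ)/def2-SVP; on them electronic energies in the gas phase, barriers from the separated molecules. 4.4 kcal/mol at B3LYP-D3(BJ)/def2-SVP, 10.0 kcal/mol at ωB97M-V/def2-TZVP: this step's barrier moves by +5.6 kcal/mol between the two. Its class, 357 steps computed alike, has a median of +4.8 kcal/mol for that change, with eight of ten from +3.5 kcal/mol to +6.6 kcal/mol: this step lies inside that span. What to allow for on a next step of this class computed alike: 1.8 kcal/mol around the barrier at B3LYP-D3(BJ)/def2-SVP with the class's median added, as in eight of ten or more of these steps. Held against this step: the sum, 9.2 kcal/mol, lies 0.8 kcal/mol from the barrier at ωB97M-V/def2-TZVP, 10.0 kcal/mol: inside the allowance.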